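In `O=[C:4]=[CH:7]/[CH:2]=[CH:8]\[CH:5]=[CH:9]/C(F)(F)F>>O=[C:4]1[CH:7]=[CH:2][CH:8]=[CH:5][C@@H:9]1C(F)(F)F`, the two reacting carbons sit at opposite ends of an open chain, and each carries a different group. C4 is the ketene carbon: it is double-bonded to the oxygen and to C7 and bears no hydrogen. C9 is the other end of the chain, a carbon double-bonded to C5 that bears one hydrogen and the trifluoromethyl group. As drawn, from left to right, this step is a six-electron ring closure of a dienylketene to a cyclohexa-2,4-dienone. The four carbons between the ends run C7, C2, C8, C5, and the double bond C2-C8 is drawn cis, with C7 and C5 on the same side of it. The one new bond is C4-C9, which closes a six-membered ring of carbon atoms. C4-C7, C2-C8 and C5-C9 each drop to a single bond, while C7-C2 and C8-C5 each rise to a double bond. C4 ends as a ring ketone carbon, joined to the oxygen, C7 and C9. C9 ends as a stereocentre, joined to C4, C5, its hydrogen and the trifluoromethyl group, and the product is drawn as one configuration. The barriers told here are electronic energies, all at B3LYP-D3(BJ)/def2-SVP; a solvent model enters by single points alone, on the geometries optimised in the gas phase; each barrier stands above the minimum at the reactant end of the path. This step has a barrier of 12.4 kcal/mol in the gas phase and one of 12.1 kcal/mol in a conductor-like polarizable continuum model of acetonitrile, and the shift is -0.3 kcal/mol. In the class as counted, 67 steps, the shifts centre on a median of -0.4 kcal/mol, with eight of ten inside -0.5 kcal/mol to -0.1 kcal/mol; this step is one of the counted; it lies within that span. With a further step of the class in view, the estimate of the barrier in the conductor-like model of acetonitrile is the value in the gas phase less 0.4 kcal/mol, plus or minus 0.3 kcal/mol, the farthest that the span runs from its median; the margin is on the shift alone, not on how true the continuum model is; at 0.3 kcal/mol the margin is over half of the median's 0.4 kcal/mol: the rule says which way the barrier shifts rather than how far. With this step's own numbers the rule reads 12.4 kcal/mol less 0.4 kcal/mol, or 12.0 kcal/mol; computed in the conductor-like model of acetonitrile, the barrier is 12.1 kcal/mol, so that 0.1 kcal/mol lies between the two, inside the margin; without the 0.4 kcal/mol of the rule the gap is 0.3 kcal/mol.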